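`C[S@:4]([CH2:9][CH:6]=[CH2:7])=[N:8]S(=O)(=O)C(F)F`

Two bonds have to change in this step: C7-N8 has to be made and C9-S4 has to be broken. Here is the step as drawn: `C[S@:4]([CH2:9][CH:6]=[CH2:7])=[N:8]S(=O)(=O)C(F)F>>C[S:4][N:8](S(=O)(=O)C(F)F)[CH2:7][CH:6]=[CH2:9]`. The step drawn here, read from left to right, is a [2,3] rearrangement of an allyl sulfilimine to an N-allyl sulfenamide.

Start with the left side. S4 carries three groups: a methyl group, the three-carbon chain attached through C9, and N8, to which it is joined by a double bond. N8 carries the sulfonyl group with its difluoromethyl end. In that chain C9 is a methylene carbon, and C6 and C7 form the double bond at the other end, with C7 as the terminal carbon.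

Now the right side. S4 still holds its methyl group and is still joined to N8, now by a single bond. The chain has moved: it hangs on N8 by C7, and C9 has become the terminal carbon. N8 keeps its sulfonyl group. So the chain changes ends, with the carbon that was free taking the nitrogen and the carbon that held the sulfur going free. C7-C6 drops to a single bond. C6-C9 rises to a double bond.

For a chemist who wants to run this, the next matter is the energy along that path and how the bonds behave on it. What follows is electronic energy at B3LYP-D3(BJ)/def2-SVP in the gas phase, with each barrier counted from the minimum at the reactant end of the path, wherever nothing else is named. By bond order is meant the Wiberg bond order in the IAO basis.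

Where does the transition state lie on this path? 45% of the stretch of the path in which the bonds change lies before the transition state. How far have the two bonds got by then, in bond order? The two forming and breaking bonds have made 42% of their change in bond order at the transition state, on average: by that measure (under 40% early, over 60% late) it is central; where it lies on the way, in per cent of the stretch, is another measure.

The atoms to watch next are C7 and N8, then C9 and S4. 45% of the way along the stretch of the path in which the bonds change, the electronic energy at B3LYP-D3(BJ)/def2-SVP in the gas phase lies 10.5 kcal/mol above the minimum at the reactant end of the path; C7-N8 measures 2.29 Å (bond order 0.29), C9-S4 measures 2.41 Å (0.38).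

How high is the barrier on the way from C9-S4 to C7-N8? The calculation gives a barrier that comes to 10.5 kcal/mol in electronic energy above the minimum at the reactant end of the path at B3LYP-D3(BJ)/def2-SVP in the gas phase. Beside it stands a barrier that comes to 20.9 kcal/mol in electronic energy above the minimum at the reactant end of the path at ωB97M-V/def2-TZVP//B3LYP-D3(BJ)/def2-SVP in the gas phase.

The path runs in one stage. Do C9-S4 and C7-N8 change together, or one after the other? Along the path C9-S4 changes before C7-N8. C9-S4 is half changed at 41% of the stretch of the path in which the bonds change, and C7-N8 is half changed at 62% of that stretch.

The same two bonds, C7-N8 and C9-S4, are worth a second look. 75% of the way along the stretch of the path in which the bonds change, the electronic energy at B3LYP-D3(BJ)/def2-SVP in the gas phase lies 5.1 kcal/mol above the minimum at the reactant end of the path; C7-N8 measures 1.87 Å (bond order 0.66), C9-S4 measures 2.67 Å (0.14).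

From the point at 75% of that stretch the energy has 28.9 kcal/mol yet to fall to the minimum at the product end of the path. The whole step has a reaction energy of -23.8 kcal/mol in electronic energy between the minima at the two ends of the path at B3LYP-D3(BJ)/def2-SVP in the gas phase. Oxidised sulfur needs a larger basis than def2-SVP. On the same geometries the more reliable ωB97M-V/def2-TZVP gives this step a reaction energy of -13.7 kcal/mol.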